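Look at what sits on the two reacting atoms in the reaction as drawn: `COc1ccccc1C[S@@H+:9][Si-:7](C)C>>COc1ccccc1C[S:9][SiH:7](C)C`. The step drawn here, read from left to right, is a shift of a hydrogen from sulfur to silicon in the Lewis adduct of a silylene with a single thiol molecule, the second half of the insertion into the S-H bond, computed in the gas phase.

Start with the left side. What does S9 carry? It has three partners, H9, Si7 and a methylene carbon, and the drawing gives this sulfur a formal positive charge. That methylene carbon is joined to a benzene ring, and the neighbouring ring carbon bears a methoxy group. And Si7? Beside S9 it carries two methyl groups, which makes three partners, and the drawing gives this silicon a formal negative charge. The reactant is one molecule that holds both charges and is neutral overall.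

Now the right side. Which bond is new? Si7-H9 forms. Which bond is gone? S9-H9 breaks. The product is drawn with no formal charge on any atom. S9 has two partners here, the methylene carbon and Si7. Si7 has four, namely two methyl carbons, S9 and the former H9. Both sides hold the same atoms, so the two molecules are isomers.

The geometries come from B3LYP-D3(BJ)/def2-SVP and stay the same at both levels; by reaction energy is meant the difference between the reactant and the product, each at its lowest located minimum; electronic energies in the gas phase are used throughout. This step's reaction energy is -52.3 kcal/mol at B3LYP-D3(BJ)/def2-SVP and -54.3 kcal/mol at ωB97M-V/def2-TZVP, a shift of -2.0 kcal/mol. In this class, with 141 steps counted, the shift has a median of -1.7 kcal/mol, eight of ten from -2.5 kcal/mol to -0.9 kcal/mol; among those counted, this step lies inside that span. As to a further step of the class, the class's rule gives that step's reaction energy at ωB97M-V/def2-TZVP as the one at B3LYP-D3(BJ)/def2-SVP less 1.7 kcal/mol, with a margin of 0.8 kcal/mol (how far that span reaches from its median); what the margin covers is the shift's spread among the counted steps, not the error of either level. On this step: -52.3 kcal/mol less 1.7 kcal/mol gives -54.0 kcal/mol, where ωB97M-V/def2-TZVP gives -54.3 kcal/mol; the difference, 0.3 kcal/mol, is inside the margin; taken over unchanged, the value at B3LYP-D3(BJ)/def2-SVP would lie 2.0 kcal/mol from the one at ωB97M-V/def2-TZVP.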